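`COC[C@@]1(C)C[C@H:7]2[CH:8]=[CH:5][C@@H:4]1[C:2](=O)[O:9]2`

Notes to self on this lactone bridge. C4 carries the carbonyl carbon C2 and is bonded to a quaternary ring carbon with a methyl group and a methoxymethyl group. C7 carries the ring oxygen O9 and a ring methylene, and that methylene links C7 to the same quaternary carbon. Between C4 and C7 lies the double bond joining C5 and C8.

The step as drawn: `COC[C@@]1(C)C[C@H:7]2[CH:8]=[CH:5][C@@H:4]1[C:2](=O)[O:9]2>>O=[C:2]=[O:9].COC[C@@]1(C)C[CH:7]=[CH:8][CH:5]=[CH:4]1`

The step drawn here, read from left to right, is a retro-Diels-Alder loss of carbon dioxide from the bicyclic adduct of a 2-pyrone and an alkene.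

Reading the two sides: C4-C2 breaks and C7-O9 breaks. C4-C5 rises to a double bond, C8-C7 rises to a double bond, C5-C8 drops to a single bond, and O9-C2 rises to a double bond. The carbocycle left behind has six ring atoms, and the quaternary carbon and the methylene stay as its saturated part.

The saddle point and the minima on both sides were optimised at B3LYP-D3(BJ)/def2-SVP, and every other level here is a single point on those geometries. How high is this saddle point, and how far does the number differ from level to level? Where does the reaction energy land each time?

What follows is electronic energy at B3LYP-D3(BJ)/def2-SVP in the gas phase wherever nothing else is named, with each barrier counted from the reactant at its lowest located minimum. The calculation gives a 31.4 kcal/mol barrier in electronic energy above the reactant at its lowest located minimum at B3LYP-D3(BJ)/def2-SVP in the gas phase. For the two sides it comes to a -2.9 kcal/mol reaction energy in electronic energy between the separate, relaxed molecules of the two sides at B3LYP-D3(BJ)/def2-SVP in the gas phase.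

Now B3LYP/def2-SVP. This single point has a 31.7 kcal/mol barrier in electronic energy above the reactant at its lowest located minimum at B3LYP/def2-SVP//B3LYP-D3(BJ)/def2-SVP in the gas phase. The two sides stand at a -9.2 kcal/mol reaction energy in electronic energy between the separate, relaxed molecules of the two sides at B3LYP/def2-SVP//B3LYP-D3(BJ)/def2-SVP in the gas phase. At B3LYP-D3(BJ)/def2-SVP, in electronic energy, the D3(BJ) dispersion term moves the barrier, counted from the reactant at its lowest located minimum, by 0.3 kcal/mol, which counts as about the same.

The other basis set enters with B3LYP/6-31G(d). Here the saddle point sits at a 31.1 kcal/mol barrier in electronic energy above the reactant at its lowest located minimum at B3LYP/6-31G(d)//B3LYP-D3(BJ)/def2-SVP in the gas phase. The reaction comes out as a -7.5 kcal/mol reaction energy in electronic energy between the separate, relaxed molecules of the two sides at B3LYP/6-31G(d)//B3LYP-D3(BJ)/def2-SVP in the gas phase. Going from B3LYP-D3(BJ)/def2-SVP to B3LYP/6-31G(d)//B3LYP-D3(BJ)/def2-SVP, in electronic energy in the gas phase, moves the barrier, counted from the reactant at its lowest located minimum, by 0.3 kcal/mol, which counts as about the same.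

Same basis set, now B3LYP-D3(BJ)/6-31G(d). This one has a 30.8 kcal/mol barrier in electronic energy above the reactant at its lowest located minimum at B3LYP-D3(BJ)/6-31G(d)//B3LYP-D3(BJ)/def2-SVP in the gas phase. Its two sides give a -1.3 kcal/mol reaction energy in electronic energy between the separate, relaxed molecules of the two sides at B3LYP-D3(BJ)/6-31G(d)//B3LYP-D3(BJ)/def2-SVP in the gas phase. Going from B3LYP-D3(BJ)/def2-SVP to B3LYP-D3(BJ)/6-31G(d)//B3LYP-D3(BJ)/def2-SVP, in electronic energy in the gas phase, moves the barrier, counted from the reactant at its lowest located minimum, by 0.6 kcal/mol, which counts as about the same.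

Next comes another single point. The saddle point now stands at a 36.6 kcal/mol barrier in electronic energy above the reactant at its lowest located minimum at PBE0-D3(BJ)/def2-SVP//B3LYP-D3(BJ)/def2-SVP in the gas phase. The reaction comes to a 4.3 kcal/mol reaction energy in electronic energy between the separate, relaxed molecules of the two sides at PBE0-D3(BJ)/def2-SVP//B3LYP-D3(BJ)/def2-SVP in the gas phase. Going from B3LYP-D3(BJ)/def2-SVP to PBE0-D3(BJ)/def2-SVP//B3LYP-D3(BJ)/def2-SVP, in electronic energy in the gas phase, raises the barrier, counted from the reactant at its lowest located minimum, by 5.2 kcal/mol.

The final single point is M06-2X/def2-TZVP. It places the saddle point at a 38.8 kcal/mol barrier in electronic energy above the reactant at its lowest located minimum at M06-2X/def2-TZVP//B3LYP-D3(BJ)/def2-SVP in the gas phase. The two sides come to a -2.8 kcal/mol reaction energy in electronic energy between the separate, relaxed molecules of the two sides at M06-2X/def2-TZVP//B3LYP-D3(BJ)/def2-SVP in the gas phase. Going from B3LYP-D3(BJ)/def2-SVP to M06-2X/def2-TZVP//B3LYP-D3(BJ)/def2-SVP, in electronic energy in the gas phase, raises the barrier, counted from the reactant at its lowest located minimum, by 7.4 kcal/mol.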